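How does this ring come apart, and in what order do its bonds go?

Let us start with what the drawing shows and read it slowly, atom by atom. Here is the reaction as drawn, with the reacting atoms labelled: `O=[c:2]1[o:5][n:9][c:7](-[c:1]2ccccc2Br)[o:6]1>>O=[C:2]=[O:5].Brc1cccc[c:1]1[N:9]=[C:7]=[O:6]`. The reactant holds a five-membered ring. C2 carries a carbonyl oxygen outside that ring, and its neighbours inside the ring are O5 and O6. O5 is bonded to N9, and N9 is bonded to C7. C7 is bonded to O6, and it also carries the aryl group through C1. That aryl group is a benzene ring with a bromine on the carbon next to C1.

Now look to the right of the arrow, where two molecules stand. One is carbon dioxide, built from C2, O5 and the carbonyl oxygen. The other carries the aryl group on N9, and there C7 is bonded to N9 and O6.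

Comparing the two sides gives the list of changes. Three bonds break: C1-C7, N9-O5 and C2-O6. One bond forms: C1-N9, and with it the aryl group has moved from C7 to N9. In addition, C7-O6 rises to a double bond, and O5-C2 rises to a double bond.

The step drawn here, read from left to right, is a loss of carbon dioxide from a dioxazolone to an isocyanate (the Lossen type).

That leaves three things open. How high is the barrier? Where on the path does the transition state lie? And do the bonds change all at once, or one after the other? To answer these, we walk along the path from the reactant end.

We need two conventions for the walk: barriers are counted from the minimum at the reactant end of the path; unless something else is named they are given in electronic energy, in the gas phase, at B3LYP-D3(BJ)/def2-SVP. Bond orders are Wiberg bond orders in the IAO basis and charges are IAO charges.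

Take the molecule near the start of the stretch and look at four places: the gap between C1 and N9, and the three bonds C1-C7, N9-O5 and C2-O6. At 1% of the stretch of the path in which the bonds change the electronic energy at B3LYP-D3(BJ)/def2-SVP in the gas phase is 7.0 kcal/mol above the minimum at the reactant end of the path, with C1-N9 at 2.40 Å (bond order 0.01), C1-C7 at 1.50 Å (0.99), N9-O5 at 1.45 Å (0.96), C2-O6 at 1.50 Å (0.85).

Next, the top of the path. For its height the calculation puts a barrier of 38.5 kcal/mol in electronic energy above the minimum at the reactant end of the path at B3LYP-D3(BJ)/def2-SVP in the gas phase, and beside it stands a barrier of 41.5 kcal/mol in electronic energy above the minimum at the reactant end of the path at ωB97M-V/def2-TZVP//B3LYP-D3(BJ)/def2-SVP in the gas phase.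

Where on the stretch does this summit stand? The transition state lies at 34% of the stretch of the path in which the bonds change, and judged by how far the bond changes have come, the transition state is central. The same four places deserve a second look at this summit. At 34% of the stretch of the path in which the bonds change the electronic energy at B3LYP-D3(BJ)/def2-SVP in the gas phase is 38.5 kcal/mol above the minimum at the reactant end of the path, with C1-N9 at 2.14 Å (bond order 0.18), C1-C7 at 1.53 Å (0.84), N9-O5 at 1.93 Å (0.36), C2-O6 at 2.10 Å (0.21).

How many stages does the path have? The path has a single stage.

Now for your own question, the order of the bonds. For each bond, look for the place on the stretch where it reaches the middle of its change. Start with the two bonds of the ring. C2-O6 is half changed at 18% of the stretch of the path in which the bonds change, and N9-O5 is half changed at 28% of that stretch. Then come the two bonds at C1. C1-N9 is half changed at 57% of that stretch, and C1-C7 is half changed at 59% of that stretch.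

Pairing a ring bond with a bond at C1 gives four comparisons. Along the path C2-O6 changes before C1-C7, and along the path C1-N9 lags behind N9-O5. Likewise, along the path N9-O5 changes before C1-C7, and along the path C1-N9 lags behind C2-O6.

One more look at the same four places, now towards the end of the stretch. At 98% of the stretch of the path in which the bonds change the electronic energy at B3LYP-D3(BJ)/def2-SVP in the gas phase is 22.6 kcal/mol below the minimum at the reactant end of the path, with C1-N9 at 1.44 Å (bond order 0.94), C1-C7 at 2.06 Å (0.08), N9-O5 at 2.74 Å (0.00), C2-O6 at 2.57 Å (0.01). The point at 98% of that stretch is not the path's end: its energy stands 28.5 kcal/mol above the minimum at the product end of the path. The step has a reaction energy of -51.1 kcal/mol in electronic energy between the minima at the two ends of the path at B3LYP-D3(BJ)/def2-SVP in the gas phase.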